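You begin with the bonds to be made and broken, and you read them off the drawing: `[N-:8]=[N+:1]=[O:9].C/[CH:5]=[CH:3]\C1CCC1>>C[C@@H:5]1[N:8]=[N:1][O:9][C@@H:3]1C1CCC1`. The step drawn here, read from left to right, is a 1,3-dipolar cycloaddition of nitrous oxide to an alkene. Which bonds have to be made? O9-C3 and N8-C5, two new single bonds. Does anything break outright? No bond breaks as drawn: O9-N1 drops to a single bond, and C3-C5 drops to a single bond. What are you looking at on the left? Nitrous oxide is a chain of three atoms, N8, N1 and O9, with a formal negative charge on the terminal N8 and a formal positive charge on the middle atom N1. Its partner is an alkene with its double bond between C5 and C3, drawn cis. What sits on those two carbons? C5 carries a methyl group and one hydrogen; C3 carries one hydrogen and a cyclobutane ring, joined through one of its four carbons. What is new in the product? You now have a five-membered ring with no formal charges, in which C3 bears O9 beside its cyclobutane ring and C5 bears N8 beside its methyl group. Geometries from B3LYP-D3(BJ)/def2-SVP; on them electronic energies in the gas phase, barriers from the separated molecules. 21.9 kcal/mol at B3LYP-D3(BJ)/def2-SVP, 27.3 kcal/mol at ωB97M-V/def2-TZVP: this step's barrier moves by +5.4 kcal/mol between the two. Computed alike, 284 steps of its class show a median move of +5.4 kcal/mol; between +4.5 kcal/mol and +6.1 kcal/mol fall eight of ten moves: this step lies inside that span. What carries over to a next step computed alike is the barrier at B3LYP-D3(BJ)/def2-SVP plus the class's median, with an allowance of 0.9 kcal/mol, as an estimate of the barrier at ωB97M-V/def2-TZVP: the sum lay that near in eight of ten or more of the steps counted. By themselves this step's two barriers differ by 5.4 kcal/mol; adding the median gives 27.3 kcal/mol and leaves 0.0 kcal/mol: within the allowance. This step belongs to the 284 steps counted.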